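At the reactant end of the path every atom is still bonded as drawn on the left of `C=C/[CH:1]=[N+:8](/C)[O-:2].c1coc([C:3]#[N:9])n1>>C=C[C@@H:1]1[N:8](C)[O:2][C:3](c2ncco2)=[N:9]1`. The step drawn here, read from left to right, is a 1,3-dipolar cycloaddition of a nitrone to a nitrile. The nitrone `C=C/[CH:1]=[N+:8](/C)[O-:2]` has C1 doubly bonded to N8. N8 also carries a methyl group and O2, with a formal positive charge on N8 and a formal negative charge on O2, while C1 carries one hydrogen and a vinyl group. The nitrile `c1coc([C:3]#[N:9])n1` has C3 triply bonded to N9. C3 is attached to a five-membered ring that holds one oxygen and one nitrogen, at the ring carbon between those two atoms.

The right side of the reaction shows what must change. Two bonds form, C1-N9 and O2-C3. C1-N8 drops to a single bond, and N9-C3, triple on the left, is drawn double on the right. The product `C=C[C@@H:1]1[N:8](C)[O:2][C:3](c2ncco2)=[N:9]1` contains a new five-membered ring running through C1, N8, O2, C3 and N9. The nitrone supplies three of these ring atoms and the nitrile supplies two, with N9 between C1 and C3. The vinyl group on C1, the methyl group on N8 and the ring substituent on C3 are drawn alike on both sides, and the product as drawn carries no formal charges.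

For the numbers that come, barriers are counted from the complex of the two partners; unless something else is named they are given in electronic energy, in the gas phase, at B3LYP-D3(BJ)/def2-SVP, and the bond orders are of Wiberg's kind, in the IAO basis. The atoms to look at are C1 and N9 on one side, O2 and C3 on the other. At 24% of the stretch of the path in which the bonds change the electronic energy at B3LYP-D3(BJ)/def2-SVP in the gas phase is 12.8 kcal/mol above the complex of the two partners, with C1-N9 at 2.48 Å (bond order 0.08), O2-C3 at 2.18 Å (0.16). Along the path the bonds change in one stage.

Where does the transition state lie? The transition state comes at 56% of the stretch of the path in which the bonds change. How does it grade by the bond changes themselves? Judged by how far the bond changes have come at the transition state, 41% on average (under 40% early, over 60% late), the transition state is central; the per cent of the stretch says where it lies on the way, which is another measure. How high does the transition state stand? The calculation gives a barrier of 21.1 kcal/mol in electronic energy above the complex of the two partners at B3LYP-D3(BJ)/def2-SVP in the gas phase, next to a barrier of 20.4 kcal/mol in electronic energy above the complex of the two partners at ωB97M-V/def2-TZVP//B3LYP-D3(BJ)/def2-SVP in the gas phase.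

On C1-N9 and O2-C3 once more, at 99% of the stretch of the path in which the bonds change the electronic energy at B3LYP-D3(BJ)/def2-SVP in the gas phase is 4.4 kcal/mol below the complex of the two partners, with C1-N9 at 1.53 Å (bond order 0.93), O2-C3 at 1.39 Å (1.00). At 99% of that stretch the path is not yet at its end: the energy there lies 5.8 kcal/mol above the minimum at the product end of the path. The step as drawn carries a -10.2 kcal/mol reaction energy in electronic energy between the minima at the two ends of the path at B3LYP-D3(BJ)/def2-SVP in the gas phase.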